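`CC[C:1](C(=O)OC)=[N+:7]=[N-:5].Cl[C:6]#[CH:9]>>CC[C@:1]1(C(=O)OC)[N:7]=[N:5][C:6](Cl)=[CH:9]1`

`CC[C:1](C(=O)OC)=[N+:7]=[N-:5].C[C:6]#[CH:9]>>CC[C@:1]1(C(=O)OC)[N:7]=[N:5][C:6](C)=[CH:9]1`

The pair shown is made of two reactions of a single class: each time, from left to right as drawn, a 1,3-dipolar cycloaddition of a diazo compound to an alkyne.

The chloro member and the methyl member share the diazo compound on the left-hand side: C1 carries an ethyl group and an ester group and is doubly bonded to N7, which is doubly bonded to the terminal N5, with a positive formal charge on N7 and a negative one on N5. Beside it stands a terminal alkyne whose triple bond joins C6 to C9, and C9 carries a hydrogen atom. The right-hand side of each reaction is a single molecule, built on a ring of five atoms: C1, N7, N5, C6 and C9. This ring holds two bonds absent from the left-hand side, C1-C9 and N5-C6. No bond is gone as drawn. C1-N7 drops to a single bond, C9-C6 drops to a double bond, and the formal charges on N7 and N5 are gone. The one group that is changed is a chlorine atom in the chloro member and a methyl group in the methyl member. On the left-hand side it sits on C6, an atom whose bonds change, at one end of the triple bond; on the right-hand side it sits on C6 as well, now the ring atom between N5 and C9.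

The reaction energies compared are electronic ones, for the gas phase; right-hand side less left-hand side, taken between the separate, relaxed molecules of the two sides: that is either member's reaction energy; a difference of 1.0 kcal/mol or less is too close to call; above that, the lower reaction energy is the more negative or less positive one; the structures of reactants and products were optimised once, at B3LYP-D3(BJ)/def2-SVP, and both levels use them. The chloro member's reaction energy at B3LYP-D3(BJ)/def2-SVP amounts to -50.1 kcal/mol, the methyl member's to -45.2 kcal/mol; the two differ by 4.9 kcal/mol, with the chloro member the lower. At ωB97M-V/def2-TZVP, -53.9 kcal/mol is computed as the reaction energy of the chloro member, -48.6 kcal/mol as that of the methyl member, so that the chloro member lies 5.3 kcal/mol lower. On paper, the methyl member's reaction forwards and the chloro member's backwards add up to an exchange, whose energy is the methyl member's reaction energy less the chloro member's. Between B3LYP-D3(BJ)/def2-SVP and ωB97M-V/def2-TZVP the shifts in reaction energy are -3.8 kcal/mol for the chloro member, -3.4 kcal/mol for the methyl member; the difference between the two changes by 0.4 kcal/mol, from +4.9 kcal/mol to +5.3 kcal/mol. For this class the count runs over 566 pairs, which draw on 491 reactions: the median sizes are 2.5 kcal/mol for the shift of a reaction energy and 0.5 kcal/mol for the change of a difference; in eight pairs out of ten the change stays at 1.4 kcal/mol or less; a lower member is named at B3LYP-D3(BJ)/def2-SVP in 448 pairs; at ωB97M-V/def2-TZVP that member stays lower in 405, gives way in 11, and the call is too close in 32; this pair is one of the pairs counted for the class. If a further pair from the class is to be judged, no correction is applied: the difference at B3LYP-D3(BJ)/def2-SVP is taken over at ωB97M-V/def2-TZVP, and eight times out of ten that misses by 1.4 kcal/mol or less; the ranking is kept in 405 of 448 ranked pairs; a difference changes by 0.5 kcal/mol in the median, a reaction energy on its own shifts by 2.5 kcal/mol: at least twice as much; agreement between the two settings is counted; the accuracy of either level is a separate matter. This pair: a change of 0.4 kcal/mol in the difference, within the 1.4 kcal/mol that covers eight pairs in ten; at B3LYP-D3(BJ)/def2-SVP as at ωB97M-V/def2-TZVP, the lower reaction energy belongs to the chloro member.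

How often such an estimate holds was counted on some computed cases of the class; for further cases it may hold less often.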